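What struck the forecaster on seeing `COc1ccc(/C=N/n2c(C(F)(F)F)nn(C[N:9]3CCN(c4nccc(C)n4)CC3)c2=S)cc1.C[CH2:4][Br:3]>>COc1ccc(/C=N/n2c(C(F)(F)F)nn(C[N+:9]3([CH2:4]C)CCN(c4nccc(C)n4)CC3)c2=S)cc1.[Br-:3]`? The forecaster thought of charge separation. A neutral amine and a neutral bromide would have to give a cation and a bromide ion.

As drawn, from left to right, this step is a displacement of halide from an alkyl halide by a tertiary amine.

You can read the two bonds at stake off the drawing: N9-C4 forms and C4-Br3 breaks. N9 is a ring nitrogen of the piperazine, and a methylene group joins it to the triazole thione. C4 is the methylene carbon of the bromoethane, and it carries a methyl group and Br3.

So how high should the barrier be? The forecaster reasoned that only the ion pair's own attraction and its contacts with the substrate would ease the charge separation. It thought N9 would be less basic than a simple tertiary amine because the linker would pull density away. It expected the methyl group on C4 to raise the barrier as well. Against that, the forecaster expected the large, polarisable substrate to offset part of the penalty through weak contacts with the departing bromide. Its polar thione and trifluoromethyl triazole unit should also help with the growing dipole. The forecaster judged that these effects would balance at one figure for the barrier.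

And what about the two changing bonds? The forecaster reasoned that charge separation would have to build before the ions could attract each other. It expected C4-Br3 to be markedly stretched at the transition state. It expected N9-C4 to be fairly short there but longer than in the product.

Now you can turn to the calculation.

Structures and energies are those of the neural network potential OrbMol v2, which imitates ωB97M-V/def2-TZVPD; only one starting conformer was followed. For what comes next, energies are given in electronic energy from OrbMol v2 in the gas phase and a barrier is counted from the complex of the two partners, unless something else is named.

How high is the climb? The calculation finds a barrier of 34.3 kcal/mol. The blind forecast of 26.0 kcal/mol for the barrier was 8.3 kcal/mol too low.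

What does the saddle point look like? Its geometry around C4 shows an angle N9-C4-Br3 of 161° at the transition state. By bond order is meant the Wiberg bond order from GFN2-xTB, by charge the GFN2-xTB charge, on the potential's geometries. The two changing bonds there carry an N9-C4 bond order of 0.34 at the transition state and a C4-Br3 bond order of 0.53.

Take the bond to bromine next. The reactant has C4-Br3 measuring 1.95 Å at the reactant end of the path, and the saddle point has C4-Br3 measuring 2.55 Å at the transition state. The forecast of 2.50 Å for C4-Br3 was 0.05 Å too short, which counts as a hit.

What about the bond to nitrogen? The optimised product has N9-C4 measuring 1.52 Å at the product end of the path, and the saddle point has N9-C4 measuring 1.97 Å at the transition state. The forecast of 2.05 Å for N9-C4 was 0.08 Å too long, which counts as a hit.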